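Notes to self: one pair, one change. The methylthio member as drawn: `[CH2:3]=[NH+:2][CH2-:1].CS[C:7]#[C:6]C>>CS[C:7]1=[C:6](C)[CH2:3][NH:2][CH2:1]1`. The phenyl member as drawn: `[CH2:3]=[NH+:2][CH2-:1].C[C:6]#[C:7]c1ccccc1>>C[C:6]1=[C:7](c2ccccc2)[CH2:1][NH:2][CH2:3]1`. Both start from `[CH2:3]=[NH+:2][CH2-:1]`, whose carbon ends C1 and C3 flank N2. Each alkyne has a methyl group on C6. The varied group sits directly on C7, one of the two alkyne carbons that take a new bond: methylthio in `C[C:6]#[C:7]SC`, phenyl in `C[C:6]#[C:7]c1ccccc1`. The new bonds are C3-C6 and C1-C7. The drawn product has a ring of five atoms.

From these structures, the forecaster pictured the unstabilised ylide as very electron-rich. It reasoned that the barrier would depend mainly on how well the alkyne accepts electron density. It argued that a phenyl group conjugated with the triple bond would lower the alkyne's empty orbital and spread any charge gathering at C7. The forecaster thought that the lone pair on sulfur would push the alkyne toward being electron-rich, and it expected a moderate penalty from this. It assumed that the methyl on C6 would cancel between the two. The forecaster concluded that the phenyl alkyne would have the lower barrier, and it expected a definite gap between the two.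

What follows is electronic energy at ωB97M-V/def2-TZVP on geometries from B3LYP-D3(BJ)/def2-SVP in the gas phase, with each barrier counted from the separated molecules, wherever nothing else is named. The blind forecast that the phenyl member would have the lower barrier does not hold: the barrier in electronic energy above the separated molecules at ωB97M-V/def2-TZVP//B3LYP-D3(BJ)/def2-SVP in the gas phase for the methylthio member, 0.1 kcal/mol, is lower than that for the phenyl member, 3.0 kcal/mol. On the size of the difference, the blind forecast of 2.0 kcal/mol for the gap by which the phenyl member would lie below the other, both barriers taken in electronic energy above the separated molecules at ωB97M-V/def2-TZVP//B3LYP-D3(BJ)/def2-SVP in the gas phase, came out 4.9 kcal/mol too large. The calculation has it that the barrier in electronic energy above the separated molecules at ωB97M-V/def2-TZVP//B3LYP-D3(BJ)/def2-SVP in the gas phase of the methylthio member lies 2.9 kcal/mol below that of the phenyl member.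

Now the two transition states. The charges are IAO charges and the bond orders are of Wiberg's kind, in the IAO basis, at B3LYP-D3(BJ)/def2-SVP. C7 carries the varied group. The atom to ask about now is C7 itself, and the charge on C7 at the transition state of the methylthio member, -0.27 e, is more negative than that at the transition state of the phenyl member, -0.10 e. Across the triple bond sits C6, where the charge on C6 at the transition state of the phenyl member, -0.06 e, is more positive than that at the transition state of the methylthio member, -0.09 e. C1 is the end that bonds to C7: the methylthio member has C1 with a charge of -0.30 e at the transition state of the methylthio member, and the phenyl member has C1 with a charge of -0.28 e at the transition state of the phenyl member.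

How evenly do the two new bonds form? C3-C6 and C1-C7 are about equally far along at the transition state of the methylthio member. Across the pair, the synchronicity at the transition state of the phenyl member, 0.84, is smaller than that at the transition state of the methylthio member, 0.91. The two members are about the same in the mean share of their change in bond order that the two forming bonds have made and the charge on C3, all at the transition state. On position along the path, the transition state is early in both members.

Where does the step end? Here the reaction energy in electronic energy between the separate, relaxed molecules of the two sides at ωB97M-V/def2-TZVP//B3LYP-D3(BJ)/def2-SVP in the gas phase for the phenyl member, -85.0 kcal/mol, is higher than that for the methylthio member, -87.3 kcal/mol. One more look at the barriers: the barrier in electronic energy above the separated molecules at B3LYP-D3(BJ)/def2-SVP in the gas phase for the phenyl member, 0.7 kcal/mol, is higher than that for the methylthio member, -1.9 kcal/mol.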